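Each of the two central carbons of one molecule carries an imine nitrogen, and the other molecule has an amino group on the oxygen that reacts: `[H]/N=[CH:4]\[CH:9]=N/[H].N[OH:2]>>N=[CH2:9].[H]/N=[CH:4]\[O:2]N`.

A carbon-hydrogen bond forms, a carbon-oxygen bond forms, a carbon-carbon bond breaks and a hydrogen-oxygen bond breaks: this pattern the step shares with the other members of its class, steps that start from two molecules, all from a public data set, all recomputed at one level. The class takes in which changing bonds share an atom and leaves out all else in a structure; in size the members go up to 10 non-hydrogen atoms.

What are the two molecules? Ethanediimine, `[H]/N=[CH:4]\[CH:9]=N/[H]`, is a chain with C4 and C9 at its centre, joined by a single bond. Each of these carbons bears one hydrogen and a double bond to a nitrogen, and that nitrogen carries a hydrogen of its own. The two carbons bear the same groups as drawn, so the labels alone tell them apart. Hydroxylamine, `N[OH:2]`, has O2 bonded to H2 and to the amino group. Neither molecule has a formal charge on any atom.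

Which bonds change? In ethanediimine, C9-C4 breaks. In hydroxylamine, O2-H2 breaks. H2-C9 forms and O2-C4 forms, and each of these new bonds joins an atom of one molecule to an atom of the other.

What do the reacting atoms make at the saddle point? There, H2, O2, C4 and C9 form a ring of four atoms.

What is new in the products? C9 now bears the former H2 as its second hydrogen, in methanimine, `[CH2:9]=N`. C4 now bears O2 in place of C9, in `[H]/N=C\ON`.

Measured from the separated molecules, the two barriers share one level, B3LYP-D3(BJ)/def2-SVP, which also gave geometries and harmonic frequencies; each gas counts as ideal, 1 atm, 298.15 K; in this class two molecules meet at the saddle point. A Gibbs free energy of activation adds to the electronic barrier the changes in zero-point energy, thermal enthalpy and, times minus the temperature, entropy. This step has an electronic barrier of 74.6 kcal/mol; in free energy it stands at 80.7 kcal/mol: a correction of +6.1 kcal/mol. Two molecules become one unit at the saddle point, so free motion turns into vibration: the entropy term alone comes to +10.6 kcal/mol. Four in five of 66 counted steps of the class show a correction from +6.5 kcal/mol to +9.8 kcal/mol, median +7.8 kcal/mol; this step's correction lies under that range. On a further step of the class add 7.8 kcal/mol to the electronic barrier and keep a margin of 2.0 kcal/mol: that held in at least four of five counted steps. 74.6 kcal/mol plus 7.8 kcal/mol makes 82.4 kcal/mol; computed: 80.7 kcal/mol; the gap, 1.7 kcal/mol, lies inside the margin; the margin is the longer of that range's two sides from the median, so a step beyond the end nearer the median can still lie inside it. With the geometries unchanged, a better level, ωB97M-V/def2-TZVP, gives this step an electronic barrier of 84.6 kcal/mol.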